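In `CCOc1cc[c:7]([O:6][C:2](SC)=[S:5])cc1` the ring carbon C7 carries O6, and O6 is joined to C2, the carbon of a thiocarbonyl group whose sulfur is S5. C2 also bears a methylsulfanyl group, and the ring carries an ethoxy group para to C7. The step in question is `CCOc1cc[c:7]([O:6][C:2](SC)=[S:5])cc1>>CCOc1cc[c:7]([S:5][C:2](SC)=[O:6])cc1`. The step drawn here, read from left to right, is a 1,3 shift of an aryl group from oxygen to sulfur in O-aryl thiono compounds. Comparing the two sides, C7-O6 breaks and C7-S5 forms. At C2, the drawing shows O6-C2 rising to a double bond and C2-S5 dropping to a single bond, and the methylsulfanyl group stays in place. The aryl group thus has to pass between two atoms that remain attached to the same carbon, C2.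

Several questions are open. How long are the two contacts at C7 at the saddle point, and how far has each bond come there? What happens at C2 in the meantime? Where does charge go as the ring carbon passes from one heteroatom to the other? How high is the climb, and where does the step end?

The ends of the path give the reference lengths, with a C7-O6 distance of 1.40 Å at the reactant end of the path and a C7-S5 distance of 1.78 Å at the product end of the path. The saddle point shows 2.34 Å for C7-S5 and 1.89 Å for C7-O6 at the transition state. To follow the bonds and atoms through this point, one convention is needed: charges are IAO charges and bond orders are Wiberg bond orders in the IAO basis, at B3LYP-D3(BJ)/def2-SVP. On the forming and breaking bonds, C7-O6 has made 57% of its change in bond order at the transition state, and C7-S5 has made 50% of its change in bond order. The bonds at C2 take part in the same step, with an O6-C2 bond order of 1.44 and a C2-S5 bond order of 1.33. Across the whole change, on average the two forming and breaking bonds stand at 53% of their change in bond order, and the calculation assigns a synchronicity of 0.93 at the transition state. In terms of position, the saddle point is central, and the path has a single stage.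

Now the charges on the two heteroatoms. On the oxygen side the calculation has O6 with a charge of -0.29 e at the reactant end of the path and O6 with a charge of -0.38 e at the transition state. On the sulfur side it has S5 with a charge of -0.16 e at the reactant end of the path and S5 with a charge of -0.06 e at the transition state.

What does reaching this saddle point cost? For the energies, the setting, unless another is named: electronic energy, ωB97M-V/def2-TZVP//B3LYP-D3(BJ)/def2-SVP, the gas phase, with a barrier measured from the minimum at the reactant end of the path. The climb comes out as a 44.1 kcal/mol barrier at ωB97M-V/def2-TZVP//B3LYP-D3(BJ)/def2-SVP in the gas phase, in electronic energy, above the minimum at the reactant end of the path. The step closes with a -15.8 kcal/mol reaction energy at ωB97M-V/def2-TZVP//B3LYP-D3(BJ)/def2-SVP in the gas phase, in electronic energy, between the minima at the two ends of the path.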